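`CC(C)Oc1cccc([C:7]2=[CH:2][C:1](=[O:4])[C:6](=[O:9])[O:8]2)c1`

A phenyl ring with an isopropoxy group in the meta position sits on C7 in `CC(C)Oc1cccc([C:7]2=[CH:2][C:1](=[O:4])[C:6](=[O:9])[O:8]2)c1>>CC(C)Oc1cccc([C:7]([CH:2]=[C:1]=[O:4])=[O:8])c1.[C-:6]#[O+:9]`. The step drawn here, read from left to right, is a loss of carbon monoxide from a furan-2,3-dione to an alpha-oxoketene.

What does the reactant hold? `CC(C)Oc1cccc([C:7]2=[CH:2][C:1](=[O:4])[C:6](=[O:9])[O:8]2)c1` contains a five-membered ring. Its members run C7, C2, C1, C6, O8, and O8 closes back onto C7. C7 and C2 share the one carbon-carbon double bond of the ring, and C2 bears a single hydrogen. C1 and C6 are directly bonded carbonyl carbons: C1 carries O4, and C6 carries O9. O8 is the ring oxygen, bonded to C7 on one side and to C6 on the other. The phenyl ring and its isopropoxy group stand outside the list of changing bonds.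

Which bonds break? There are two, both in the ring, and both end on C6: O8-C6 breaks, and C6-C1 breaks. C6 departs with O9 as its one partner, and the ring is gone.

What is new in the products? C6-O9 rises to a triple bond, which gives `[C-:6]#[O+:9]`, drawn with a negative charge on C6 and a positive charge on O9. In `CC(C)Oc1cccc([C:7](=[O:8])[CH:2]=[C:1]=[O:4])c1` the chain is open. O8-C7 rises to a double bond, and C7 is now a ketone carbon that bears O8, the phenyl ring and C2. C2-C7 drops to a single bond, and C1-C2 rises to a double bond. C1 now bears two double bonds, one to C2 and one to O4, and this is the ketene end of the chain.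

Barriers from the reactant at its lowest located minimum, in electronic energy, in the gas phase, on geometries optimised at B3LYP-D3(BJ)/def2-SVP. Between B3LYP/def2-SVP and B3LYP-D3(BJ)/def2-SVP this step's barrier moves by -0.1 kcal/mol: from 29.6 kcal/mol to 29.5 kcal/mol. Over 219 steps of the class, computed alike, that change has a median of -0.5 kcal/mol; its middle eight tenths run from -1.0 kcal/mol to -0.2 kcal/mol: this step lies over the upper end of that span. The class's median move, -0.5 kcal/mol, is small: what counts on a next step of this class computed alike is the allowance: the barrier at B3LYP/def2-SVP with the median added came within 0.5 kcal/mol of the barrier at B3LYP-D3(BJ)/def2-SVP in eight of ten or more of these steps. For this step the sum is 29.1 kcal/mol and the barrier at B3LYP-D3(BJ)/def2-SVP 29.5 kcal/mol: 0.4 kcal/mol apart, within the allowance.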